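`CC(=O)[CH:2]=[N+:4]=[N-:5].C[C:8](C1CC1)=[S:3]`

The bonds to be made are C2-S3 and N5-C8, in the reaction `CC(=O)[CH:2]=[N+:4]=[N-:5].C[C:8](C1CC1)=[S:3]>>CC(=O)[C@H:2]1[N:4]=[N:5][C@:8](C)(C2CC2)[S:3]1`. As drawn, from left to right, this step is a 1,3-dipolar cycloaddition of a diazo compound to a thiocarbonyl group. The diazo compound, `CC(=O)[CH:2]=[N+:4]=[N-:5]`, carries an acetyl group and one hydrogen on C2, which is double-bonded to N4; N4 bears a formal positive charge and the terminal N5 a formal negative charge. The thiocarbonyl compound, `C[C:8](C1CC1)=[S:3]`, has S3 double-bonded to C8, and C8 carries a methyl group and a cyclopropyl group. The chain of C2, N4 and N5 is joined at both ends to the thiocarbonyl group: C2 takes S3 and N5 takes C8. C2-N4 drops to a single bond, and S3-C8 drops to a single bond. The product, `CC(=O)[C@H:2]1[N:4]=[N:5][C@:8](C)(C2CC2)[S:3]1`, contains a new ring in which S3 and the doubly bonded pair N4 and N5 link C2 and C8, and it carries no formal charges. C2 now bears the acetyl group, a hydrogen, S3 and N4; C8 bears the methyl group, the cyclopropyl group, S3 and N5. B3LYP-D3(BJ)/def2-SVP, gas phase, for energies, geometries and harmonic frequencies alike; in this class two molecules meet at the saddle point, and both barriers count from the separated molecules. Vibrations keep half a quantum each even at absolute zero: the zero-point energy; its change on the way to the saddle point goes into the barrier. This step's barrier goes from 8.0 kcal/mol in electronic energy to 9.1 kcal/mol with zero-point energy: by +1.1 kcal/mol. Over 44 counted steps of the class: a median correction of +1.4 kcal/mol, +1.0 kcal/mol to +1.8 kcal/mol for four in five; this step's correction lies inside that range. With 1.4 kcal/mol added, the electronic barrier met the barrier with zero-point energy within 0.4 kcal/mol in at least four of five counted steps; the same serves for a further step of the class. For this step the sum is 9.4 kcal/mol, the computed barrier 9.1 kcal/mol: a gap of 0.3 kcal/mol, inside the margin.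

How often such an estimate holds was counted on some computed cases of the class; for further cases it may hold less often.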